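Question: in the step `[Cl:5][C:3][Cl:9].CC(=O)OCC[C:6]#[CH:8]>>CC(=O)OCC[C:6]1=[CH:8][C@@:3]1([Cl:5])[Cl:9]`, which bonds have to be made and broken, what stands at the reacting atoms, and where does the step lie within its class?

As drawn, from left to right, this step is an addition of a singlet carbene to an alkyne (a cyclopropene forms).

Two bonds have to be made, C3-C8 and C3-C6, and the drawing breaks none of the bonds of either reactant. The left side holds two molecules. One is dichlorocarbene, in which C3 carries Cl5 and Cl9 and no third substituent. The other is a terminal alkyne that carries an acetate ester, and its carbon-carbon triple bond is C8-C6. C8 is the chain end and bears one hydrogen. C6 bears a chain of two methylene groups, and that chain ends at the singly bonded oxygen of the acetate. The right side holds one molecule, a cyclopropene with the same ester-bearing chain on C6. Its three-membered ring consists of C3, C6 and C8. C8-C6 is drawn there as a double bond, and C8 bears the ring's one hydrogen. C3 is the saturated ring carbon, and both chlorines, Cl5 and Cl9, stand on that one atom.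

Electronic energies in the gas phase are used throughout; both levels are run on one set of geometries, from B3LYP-D3(BJ)/def2-SVP; a reaction energy is the difference between the separate, relaxed molecules of the two sides. For this step the calculation gives a reaction energy of -75.0 kcal/mol at B3LYP-D3(BJ)/def2-SVP and of -68.0 kcal/mol at ωB97M-V/def2-TZVP; that is a shift of +7.0 kcal/mol. For this class (239 counted steps), the median shift is +6.1 kcal/mol and eight of ten fall between +5.0 kcal/mol and +7.3 kcal/mol; among those counted, this step lies inside that span. With a further step of this class in hand, add 6.1 kcal/mol to the value at B3LYP-D3(BJ)/def2-SVP, and the result estimates its reaction energy at ωB97M-V/def2-TZVP, with a margin of 1.2 kcal/mol, that span's farthest reach from its median; the margin is on the shift between the two levels alone, not on how accurate either level is. On this step: -75.0 kcal/mol plus 6.1 kcal/mol gives -68.9 kcal/mol, where ωB97M-V/def2-TZVP gives -68.0 kcal/mol, a gap of 0.9 kcal/mol, inside the margin.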